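What has to be known before a barrier is named? To begin with, which bonds change. The reactant `C[c:9]1o[c:4](N)[c:3](N)[c:6]1C` is a ring of five atoms, four carbons and one oxygen, with amino groups on C4 and C3 and carbon substituents on C9 and C6. The product `C[C:9]12O[C:4]1(N)[C:3](N)=[C:6]2C` is bicyclic. Reading one drawing against the other, C4-C9 forms, and this one new bond joins the two carbons that flank the ring oxygen, so a ring of three atoms closes. C4-C3 drops to a single bond, C3-C6 rises to a double bond, and C9-C6 drops to a single bond. Nothing breaks. Which other reactions change the same bonds, and how many of them are there to learn from?

The members of the class share this much: C4-C9 forms, and C4-C3 and C3-C6 and C9-C6 change their bond order, from one reactant molecule, in the RGD1 data set, computed anew at B3LYP-D3(BJ)/def2-SVP. Nothing else is shared by rule. The numbers of the class are counted over the 39 reactions of this class from the RGD1 data set that we have computed anew, each with a path of our own that joins its two ends.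

With that settled, the geometry comes before the energy. How far apart are the two carbons when the new bond is being made? Over the counted reactions the calculations show a median C4-C9 length of 1.86 Å at the transition states of the class, with a 10th-percentile C4-C9 length of 1.82 Å. A median belongs to no single member, so what does it say for this molecule when this molecule is kept out of the count? For the distance, the class card's estimate of 1.86 Å for C4-C9 at the transition state, made without this reaction, came out 0.07 Å too short. The optimised saddle point of this reaction itself has C4-C9 at 1.93 Å at the transition state. Where along the path does that point lie? By the calculation's own classification, the transition state is central.

Now the energies, and here a sceptic asks for the convention before accepting a number: the level is ωB97M-V/def2-TZVP//B3LYP-D3(BJ)/def2-SVP in the gas phase and the energies are given in electronic energy, unless something else is named; a barrier is counted from the minimum at the reactant end of the path. What is the anchor? It is a median barrier of the class of 86.2 kcal/mol in electronic energy above the minimum at the reactant end of the path. How wide is the spread toward the top? The upper mark is a 90th-percentile barrier of the class of 91.3 kcal/mol. And what do these ring closures cost from end to end? The calculations yield a median reaction energy of the class of 57.2 kcal/mol in electronic energy.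

What does the card then say for the case at hand? Here the class card's estimate of 86.1 kcal/mol for the barrier in electronic energy above the minimum at the reactant end of the path at ωB97M-V/def2-TZVP//B3LYP-D3(BJ)/def2-SVP in the gas phase, made without this reaction, came out 1.3 kcal/mol too low. One miss tells nothing about how far such a number can be trusted, so how does the same procedure do over the counted reactions? It carries a mean absolute error of 5.7 kcal/mol for the card's own estimate of the barrier in electronic energy (the median of the other members), each member left out in turn. How often does it land close? In the same test, for 23% of the members the left-out estimate lies within two kcal/mol of the calculated barrier.

What remains is the case's own result, which is a calculation of this molecule and no statistic. From end to end the path has a reaction energy of 55.7 kcal/mol in electronic energy between the minima at the two ends of the path at ωB97M-V/def2-TZVP//B3LYP-D3(BJ)/def2-SVP in the gas phase. Closing C4-C9 in this reactant costs an 87.4 kcal/mol barrier in electronic energy above the minimum at the reactant end of the path at ωB97M-V/def2-TZVP//B3LYP-D3(BJ)/def2-SVP in the gas phase.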